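A ketone carbonyl and a primary amide sit on one open chain: `C[C:7](C[C@@H:4](C)[C:6](N)=O)=[O:5]>>C[C@@:7]1([O:5][C:6](N)=O)C[C@H:4]1C`. A class here gathers steps in which the same bonds change; in this step a carbon-carbon bond forms, a carbon-oxygen bond forms, a carbon-carbon bond breaks and a carbon-oxygen double bond becomes a single bond; its fellow members are steps that start from one molecule, from two public data sets, recomputed here. For the class it counts which bonds change and which of them share an atom, nothing else in the molecule; no member has more than 10 non-hydrogen atoms.

Which groups sit on the reacting atoms? C7 is the carbonyl carbon of the ketone. It carries a methyl group, the double bond to O5 and a methylene carbon. That methylene carbon is the one link between C7 and C4. C4 is a methine carbon: it bears one hydrogen, a methyl group, the methylene carbon and C6. C6 is the carbonyl carbon of the amide, with its amino group and a carbonyl oxygen that carries no label. O5 is bonded to C7 alone.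

Which bonds change? C4-C7 forms, joining the two carbons on either side of the methylene carbon. C6-O5 forms, joining the amide carbon to the ketone oxygen. C4-C6 breaks. C7-O5 drops to a single bond.

What is new in the product `C[C@@H:4]1C[C@@:7]1(C)[O:5][C:6](N)=O`? It has a new ring of three carbon atoms: C4, C7 and the methylene carbon. C7 now bears O5, the oxygen of a primary carbamate group, whose carbonyl carbon is C6. C4 now bears its methyl group, its hydrogen and two ring bonds.

The two barriers told here count from the minimum at the reactant end of the path; in this class one molecule passes through the saddle point; all at B3LYP-D3(BJ)/def2-SVP in the gas phase, the geometries and harmonic frequencies too. Zero-point energy is what a molecule's vibrations keep at absolute zero; a barrier takes in its change from starting point to saddle point. This step's barrier: 88.9 kcal/mol in electronic energy, 86.4 kcal/mol with zero-point energy; the correction is -2.5 kcal/mol. Four in five of 118 counted steps of the class show a correction from -3.8 kcal/mol to -1.5 kcal/mol, median -2.3 kcal/mol; this step's correction lies inside that range. An estimate for a further step of the class: its electronic barrier with 2.3 kcal/mol taken off, give or take 1.5 kcal/mol; at least four counted steps in five bear that out. Here: 88.9 kcal/mol less 2.3 kcal/mol leaves 86.6 kcal/mol, against 86.4 kcal/mol computed: 0.2 kcal/mol apart, inside the margin.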